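What sits at the reacting atoms is the thing to read off `CC[C:4](C)=[N+:8]=[N-:1].O=C[CH:3]=[CH2:6]>>CC[C@@:4]1(C)[N:8]=[N:1][C@H:3](C=O)[CH2:6]1`. As drawn, from left to right, this step is a 1,3-dipolar cycloaddition of a diazo compound to an alkene. In `CC[C:4](C)=[N+:8]=[N-:1]` the carbon end of the diazo unit, C4, carries a methyl group and an ethyl group and bears no hydrogen. C4 is double-bonded to N8, and N8 is double-bonded to the end nitrogen N1. The formal charges as drawn are plus on N8 and minus on N1. In `[CH2:6]=[CH:3]C=O` the two alkene carbons are C3 and C6. C3 carries one hydrogen and an aldehyde group, so the aldehyde carbon stands right next to a reacting atom. C6 is a methylene end with two hydrogens and no other group. The aldehyde's carbon-oxygen double bond is drawn unchanged on both sides of the arrow. Two bonds form: C4-C6 joins the alkyl-bearing carbon of the diazo unit to the methylene end, and N1-C3 joins the end nitrogen to the aldehyde-bearing alkene carbon. C4-N8 drops to a single bond, and C6-C3 drops to a single bond. N8-N1 is drawn as a double bond on both sides of the arrow. At the saddle point the reacting atoms form a ring of five atoms, and the aldehyde's carbonyl group lies s-cis to the reacting C6-C3 double bond. The product `CC[C@:4]1(C)[CH2:6][C@@H:3](C=O)[N:1]=[N:8]1` has a new five-membered ring through C4, N8, N1, C3 and C6, and it carries no formal charges. C4 now bears the methyl group, the ethyl group, N8 and C6; C3 bears the aldehyde group, one hydrogen, N1 and C6. Both C4 and C3 are stereocentres as drawn.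

Geometries from B3LYP-D3(BJ)/def2-SVP; on them electronic energies in the gas phase, barriers from the complex of the two partners. Counted from the separated molecules this step's barrier at B3LYP-D3(BJ)/def2-SVP is negative, -0.7 kcal/mol: the two first bind to a complex 6.6 kcal/mol below them, and the saddle point still lies below where they started; so the barriers here count from that complex. The depth of the complex is no sharp number here: in a double-zeta basis close partners borrow each other's basis functions, and that lowers both the complex and the transition state by a few kcal/mol against the separated molecules. From B3LYP-D3(BJ)/def2-SVP to ωB97M-V/def2-TZVP this step's barrier goes from 5.9 kcal/mol to 7.2 kcal/mol: by +1.3 kcal/mol. The 674 steps of its class computed alike show +2.0 kcal/mol in the median for that change, eight of ten between +1.0 kcal/mol and +3.0 kcal/mol: this step lies inside that span. Add the class's median to a barrier at B3LYP-D3(BJ)/def2-SVP: in eight of ten or more of these steps the sum lay within 1.0 kcal/mol of the barrier at ωB97M-V/def2-TZVP; on a next step of the class allow for as much. On this step itself 5.9 kcal/mol with the median added gives 7.9 kcal/mol, 0.7 kcal/mol from the 7.2 kcal/mol at ωB97M-V/def2-TZVP: within that allowance; without the median added the miss is 1.3 kcal/mol; this step is itself among the 674 steps counted.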